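`F[C:6]([CH:9]=[CH2:8])=[CH2:3].COC(=O)[CH:2]=[CH2:7]>>COC(=O)[C@H:2]1[CH2:3][C:6](F)=[CH:9][CH2:8][CH2:7]1`

`F[C:6]([CH:9]=[CH2:8])=[CH2:3].CN(C)C(=O)[CH:2]=[CH2:7]>>CN(C)C(=O)[C@@H:2]1[CH2:3][C:6](F)=[CH:9][CH2:8][CH2:7]1`

As drawn, from left to right, either reaction is a Diels-Alder reaction.

Both reactions start from the same diene, and the same ring closes in each. The diene is a chain of four carbons, C3, C6, C9 and C8, with double bonds C6-C3 and C8-C9 and a fluorine on C6. Its partner in each case is an alkene, C7-C2, with a carbonyl group on C2 and only hydrogens on C7. In both reactions two bonds form: C8-C7 forms at one end of the diene and C3-C2 forms at the other. C6-C3 drops to a single bond, C8-C9 drops to a single bond, C7-C2 drops to a single bond, and C9-C6 rises to a double bond. What differs is the group on C2, an atom that gains a new bond. The methoxycarbonyl member carries a methyl ester there, so its alkene is methyl acrylate. The dimethylcarbamoyl member carries an amide there, with two methyl groups on the nitrogen. Each product is a cyclohexene, a six-membered ring of C2, C3, C6, C9, C8 and C7, with fluorine on C6. In that ring, C3 stands between the fluorine-bearing C6 and C2, which holds the ester in the methoxycarbonyl member and the amide in the dimethylcarbamoyl member.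

The barriers are given in electronic energy, in the gas phase; for either member a barrier is the height above the separated molecules; the energies at both levels rest on the geometries optimised at B3LYP-D3(BJ)/def2-SVP; which barrier is the lower is said only for gaps over 1.0 kcal/mol.

At B3LYP-D3(BJ)/def2-SVP the barrier is 12.1 kcal/mol for the methoxycarbonyl member and 10.7 kcal/mol for the dimethylcarbamoyl member, a gap of 1.4 kcal/mol with the dimethylcarbamoyl member as the lower.

At B3LYP-D3(BJ)/def2-TZVP one finds a barrier of 15.2 kcal/mol for the methoxycarbonyl member and of 14.1 kcal/mol for the dimethylcarbamoyl member: the dimethylcarbamoyl member has the lower barrier, by 1.1 kcal/mol.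

With the change of level the methoxycarbonyl member's barrier moves by +3.1 kcal/mol and the dimethylcarbamoyl member's by +3.4 kcal/mol; taken as the dimethylcarbamoyl member's barrier less the methoxycarbonyl member's, the gap is -1.4 kcal/mol at B3LYP-D3(BJ)/def2-SVP and -1.1 kcal/mol at B3LYP-D3(BJ)/def2-TZVP, a move of 0.3 kcal/mol.

Taking the counted pairs of the class together, 3,914 pairs of 4,151 reactions, 4.1 kcal/mol is the median size of a barrier's move and 0.3 kcal/mol that of a gap's; eight of ten gaps move by 0.7 kcal/mol or less; the order that is called at B3LYP-D3(BJ)/def2-SVP, in 2,277 pairs, stands at B3LYP-D3(BJ)/def2-TZVP in 1,999, is turned round in 3 and is too close to call in 275; this pair is among those counted.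

When a further pair of the class is taken up, the gap at B3LYP-D3(BJ)/def2-SVP stands for the gap at B3LYP-D3(BJ)/def2-TZVP, give or take 0.7 kcal/mol in eight cases of ten; a single barrier is another matter: its median move, 4.1 kcal/mol, is at least twice the gap's, 0.3 kcal/mol; these numbers leave aside how near either level comes to the truth.

Here the gap moves by 0.3 kcal/mol, which is within the allowance of 0.7 kcal/mol; the dimethylcarbamoyl member has the lower barrier at B3LYP-D3(BJ)/def2-SVP and at B3LYP-D3(BJ)/def2-TZVP alike: the order holds.

How often such an estimate holds was counted on some computed cases of the class; for further cases it may hold less often.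

In solution the order is usually the reverse: a tertiary acrylamide is a poorer dienophile than an acrylate ester.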